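Picture what the forecaster had on the desk, and what it lacked. It had the two drawn structures, `[NH3:5]` and `[H]/[N:4]=[N:8]\OC`, the product `CO[NH:8][NH:4][NH2:5]`, and the list of bonds that change. It had no energy, no length and no bond order from any calculation. You can read the same things off the drawing yourself. N5 carries H5. N4 and N8 are joined by a double bond, N4 bears a hydrogen, and N8 bears the methoxy group. In the product, N5 is attached to N4 and the former H5 sits on N8. To keep the names straight, partner A is `[NH3:5]`, which bears H5 and N5, and partner B is `[H]/[N:4]=[N:8]\OC`, which bears N4 and N8.

Which bonds have to move? N4-N5 forms. N8-H5 forms. N5-H5 breaks. N8-N4 drops to a single bond. The reacting atoms N4, N5, H5 and N8 close a ring of four atoms at the transition state.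

How did the forecaster get from there to a barrier? The forecaster reasoned that the hydrogen would have to travel along a bent route inside that small ring. It thought that the small amine would be a weak nucleophile and a poor giver of its proton. The forecaster judged that the double bond between the two nitrogens would be only mildly polarised. It reasoned that the methoxy group would push lone-pair density toward N4 and make it a less willing target, and, mistakenly, that the same group would make N8 a readier taker of the proton, when in fact the oxygen's inductive pull makes N8 less basic. On that mistaken premise, the forecaster concluded that these two effects should roughly cancel. Its barrier guess was meant to express all of these costs.

And the geometry? The forecaster pictured the bond between the heavy atoms as the one that would be further on its way, stretched beyond its final single-bond value. It expected the proton to sit roughly midway between the nitrogen it leaves and the nitrogen it joins. With bonds that should be roughly midway made and midway unmade, the forecaster expected a central transition state.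

Now to the calculation, beginning with the geometry. What does the heavy-atom contact look like at the saddle point? The optimised structure has N4-N5 at 1.63 Å at the transition state, to be set beside N4-N5 at 1.41 Å at the product end of the path. On that distance, the blind forecast of 1.80 Å for N4-N5 at the transition state is 0.17 Å longer than the calculated value.

Next, where is the proton? You find N5-H5 at 1.24 Å, and on the side of the nitrogen it is heading for, N8-H5 at 1.46 Å. For the bond that is being given up, the forecast of 1.25 Å for N5-H5 is 0.01 Å longer than the calculated value and counts as a hit. The motion across the saddle point has a single imaginary frequency of 1910i cm-1. Within that mode, N8-H5 makes up 53% of the stretching of the three forming and breaking bonds in the imaginary mode, and N4-N5 makes up 1% of the stretching of the three forming and breaking bonds in the imaginary mode.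

How far has each bond come? One convention is needed here: by bond order is meant the Wiberg bond order in the IAO basis, by charge the IAO charge, at B3LYP-D3(BJ)/def2-SVP. With that settled, N4-N5 stands at 79% of its change in bond order at the transition state, while N5-H5 stands at 41% of its change in bond order. For the third bond, N8-H5 stands at 40% of its change in bond order. As an overall figure, on average the three forming and breaking bonds stand at 53% of their change in bond order. The blind forecast that the transition state would be central holds: the saddle point is central.

That leaves the energy, and again a convention comes before the number: unless something else is named, an energy here is an electronic energy at ωB97M-V/def2-TZVP on geometries from B3LYP-D3(BJ)/def2-SVP in the gas phase, and a barrier is counted from the complex of the two partners. What does it cost to bend the two molecules into the shape they have in the ring? A breakdown is available from the separated molecules: the 24.6 kcal/mol of electronic energy to distort partner A, the 23.9 kcal/mol of electronic energy to distort partner B and the electronic interaction energy of 20.0 kcal/mol between them add up to the barrier of 68.5 kcal/mol in electronic energy above the separated molecules at B3LYP-D3(BJ)/def2-SVP in the gas phase. Look at the two distortion terms side by side: the electronic distortion energy of partner A at B3LYP-D3(BJ)/def2-SVP in the gas phase, 24.6 kcal/mol, and that of partner B, 23.9 kcal/mol, are about the same. How does the far end of the path stand? The computed path ends with a reaction energy of 24.0 kcal/mol in electronic energy between the minima at the two ends of the path at ωB97M-V/def2-TZVP//B3LYP-D3(BJ)/def2-SVP in the gas phase. And how high is the climb itself? From the complex, the calculation finds a 79.0 kcal/mol barrier in electronic energy above the complex of the two partners at ωB97M-V/def2-TZVP//B3LYP-D3(BJ)/def2-SVP in the gas phase. Set against this number, the blind forecast of 38.0 kcal/mol for the barrier in electronic energy above the complex of the two partners at ωB97M-V/def2-TZVP//B3LYP-D3(BJ)/def2-SVP in the gas phase lies 41.0 kcal/mol under the calculated value.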